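`C/[CH:5]=[CH:7]/[CH2:6][B-:2](F)(F)[N+:1](C1OCCO1)=[CH2:8]`

A: Both reactions share one core. C6 is bonded to B2, which carries two fluorines and a formal minus charge, and B2 is bonded to N1, which carries a formal plus charge and a double bond to the methylene carbon C8. On the other side of C6, C7 is double-bonded to C5, and C5 bears a methyl group. Drawn for the 1,3-dioxolan-2-yl member: `C/[CH:5]=[CH:7]/[CH2:6][B-:2](F)(F)[N+:1](C1OCCO1)=[CH2:8]>>C[C@@H:5]([CH2:8][N:1](C1OCCO1)[B:2](F)F)[CH:7]=[CH2:6]`.

B: And what happens to that core?

A: C5-C8 forms and C6-B2 breaks in the same step, through a chair ring of six atoms. C7-C6 rises to a double bond, and C5-C7 and N1-C8 each drop to a single bond.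

B: Where is the one change?

A: On N1: the isopropyl group in `[CH2:8]=[N+:1](C(C)C)[B-:2](F)(F)[CH2:6]/[CH:7]=[CH:5]/C`, the 1,3-dioxolan-2-yl group in `[CH2:8]=[N+:1](C1OCCO1)[B-:2](F)(F)[CH2:6]/[CH:7]=[CH:5]/C`. As drawn, N1 neither forms nor breaks a bond. It sits next to C8 and next to B2, each an atom with a bond that forms or breaks.

B: What does the change on N1 do to the barrier?

A: Unless something else is named, barriers are counted from the reactant at its lowest located minimum and given in electronic energy, in the gas phase, at ωB97M-V/def2-TZVP//B3LYP-D3(BJ)/def2-SVP. Going from the isopropyl member to the 1,3-dioxolan-2-yl member lowers the barrier in electronic energy above the reactant at its lowest located minimum at ωB97M-V/def2-TZVP//B3LYP-D3(BJ)/def2-SVP in the gas phase by 4.0 kcal/mol, from 10.6 kcal/mol to 6.6 kcal/mol.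

B: Then look at each transition state. Where do they stand on the path?

A: The transition state is early in both members. For the bonds, bond orders are Wiberg bond orders in the IAO basis, at B3LYP-D3(BJ)/def2-SVP.

B: B2 is bonded to N1. How far has C6-B2 come?

A: The share of its change in bond order that C6-B2 has made at the transition state of the 1,3-dioxolan-2-yl member, 27%, is smaller than that at the transition state of the isopropyl member, 33%.

B: C8 is bonded to N1 as well. What about the new bond C5-C8?

A: The two members are about the same in the mean share of their change in bond order that the two forming and breaking bonds have made and the share of its change in bond order that C5-C8 has made, all at the transition state.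

B: How evenly do the bonds change?

A: The synchronicity at the transition state of the isopropyl member, 0.86, is larger than that at the transition state of the 1,3-dioxolan-2-yl member, 0.80.

B: Where does each step end?

A: At `[CH2:6]=[CH:7][C@@H:5](C)[CH2:8][N:1]([B:2](F)F)C(C)C` and `[CH2:6]=[CH:7][C@@H:5](C)[CH2:8][N:1]([B:2](F)F)C1OCCO1`. In both, B2 keeps its two fluorines and stays on N1, C8 links N1 to C5, and C6 ends a vinyl group. The reaction energy in electronic energy between the reactant and the product, each at its lowest located minimum at ωB97M-V/def2-TZVP//B3LYP-D3(BJ)/def2-SVP in the gas phase for the isopropyl member, -22.6 kcal/mol, is higher than that for the 1,3-dioxolan-2-yl member, -27.3 kcal/mol.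

B: And the barriers with the method used for the geometries?

A: The barrier in electronic energy above the reactant at its lowest located minimum at B3LYP-D3(BJ)/def2-SVP in the gas phase for the isopropyl member, 7.5 kcal/mol, is higher than that for the 1,3-dioxolan-2-yl member, 3.9 kcal/mol.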